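What happens to the bonds in `COC(=O)c1cccc([C:3](C)=[O+:7][BH3-:1])c1>>COC(=O)c1cccc([C@@H:3](C)[O:7][BH2:1])c1`?

H1-C3 has to form and B1-H1 has to break. As drawn, from left to right, this step is a hydride shift from boron to carbon in the Lewis adduct of a borane and a carbonyl compound.

Let us take each side in turn. On the left stands a single molecule, the adduct. Its carbonyl carbon C3 carries a methyl group and a benzene ring, and a double bond joins it to O7. O7 is bonded to B1, which has four neighbours: O7, H1 and two further hydrogens. The drawing puts a positive formal charge on O7 and a negative formal charge on B1. The benzene ring has a second substituent, a methyl ester group, meta to the ring carbon that bears C3.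

On the right stands a single molecule as well, and it carries neither formal charge. C3-O7 drops to a single bond. C3 now has four different partners: the former H1, O7, the methyl group and the ring. The drawing gives this carbon a defined configuration, which makes it a stereocentre. O7 links C3 to B1, and B1 has three neighbours: O7 and two hydrogens.

All energies are electronic energies in the gas phase; one set of geometries, optimised at B3LYP-D3(BJ)/def2-SVP, serves both levels; a reaction energy is the difference between the reactant and the product, each at its lowest located minimum. From B3LYP-D3(BJ)/def2-SVP to B3LYP-D3(BJ)/def2-TZVP this step's reaction energy goes from -28.8 kcal/mol to -28.6 kcal/mol: the reaction energy shifts by +0.2 kcal/mol. For this class (253 counted steps), the same change of level shifts the reaction energy by +1.1 kcal/mol in the median, by +0.3 kcal/mol to +1.5 kcal/mol in eight of ten; among those counted, this step lies under that span. With a further step of this class in hand, the reaction energy at B3LYP-D3(BJ)/def2-TZVP is estimated as the one at B3LYP-D3(BJ)/def2-SVP plus 1.1 kcal/mol, with a margin of 0.8 kcal/mol, that span's farthest reach from its median; such a margin covers the move from one level to the other and says nothing of the error left at the second. Applied to this step, the rule turns -28.8 kcal/mol into -27.7 kcal/mol (plus 1.1 kcal/mol); the calculation at B3LYP-D3(BJ)/def2-TZVP has -28.6 kcal/mol; 0.9 kcal/mol apart, outside the margin.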